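`C/[N:6]=[C:1](\N)[C:3](N)=[C:8](C)C`

Start with what sits on each atom of the chain, because you can read all of it straight off the drawing. N6 carries a methyl group and is double-bonded to C1. C1 carries an amino group and is joined to C3. C3 carries a second amino group and is double-bonded to C8. C8 carries two methyl groups. Here is the reaction as drawn: `C/[N:6]=[C:1](\N)[C:3](N)=[C:8](C)C>>C[N:6]1[C:8](C)(C)[C:3](N)=[C:1]1N`.

Which bonds have to change? The two ends of the chain, N6 and C8, are joined in the product, so C8-N6 forms. C3-C8 drops to a single bond. C1-N6 drops to a single bond as well, and C1-C3 rises to a double bond. The drawn product holds a ring of four atoms. Walk round it and you meet N6, C8, C3 and C1. Now C8 has four single bonds, to its two methyl groups, to C3 and to N6. Both amino groups sit on the ring double bond, and N6 keeps its methyl group.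

What would you expect from these structures alone? The forecaster pictured the step as an electrocyclic ring closure. It reasoned that one concerted bond formation should carry the chain through a single transition state, so the path should run in one stage. The forecaster argued that a four-membered ring holding a nitrogen would cost energy. It expected the closure to run clearly uphill, and it expected the transition state to lie late. The forecaster reasoned that the amino groups should give up part of their conjugation on closure. The two methyl groups on C8 should offer only slight relief. The forecaster concluded that these costs should fix the height of the barrier.

Now for the calculation, and first for what its numbers mean. The level is B3LYP-D3(BJ)/def2-SVP in the gas phase and the energies are given in electronic energy, unless something else is named; a barrier is counted from the minimum at the reactant end of the path. The bond orders are of Wiberg's kind, in the IAO basis.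

Take a point on the climb and look at the gap between N6 and C8. At 49% of the stretch of the path in which the bonds change the electronic energy at B3LYP-D3(BJ)/def2-SVP in the gas phase is 43.6 kcal/mol above the minimum at the reactant end of the path, with C8-N6 at 2.18 Å (bond order 0.35).

Next, the top of the climb. Where does the transition state lie? The transition state lies at 60% of the stretch of the path in which the bonds change. How high is it? The calculation gives a barrier in electronic energy above the minimum at the reactant end of the path at B3LYP-D3(BJ)/def2-SVP in the gas phase that comes to 44.9 kcal/mol. Beside it stands a barrier in electronic energy above the minimum at the reactant end of the path at ωB97M-V/def2-TZVP//B3LYP-D3(BJ)/def2-SVP in the gas phase that comes to 45.4 kcal/mol.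

Take the height of the climb. The blind forecast of 40.0 kcal/mol for the barrier in electronic energy above the minimum at the reactant end of the path at B3LYP-D3(BJ)/def2-SVP in the gas phase came out 4.9 kcal/mol too low.

And the position of the saddle point on the path? The blind forecast that the transition state would be late does not hold: judged by how far the bond changes have come, the transition state is central.

The forecast that the path would run in one stage holds: the path has a single stage.

Past the saddle point, you look at the same gap between N6 and C8 once more. At 76% of the stretch of the path in which the bonds change the electronic energy at B3LYP-D3(BJ)/def2-SVP in the gas phase is 41.9 kcal/mol above the minimum at the reactant end of the path, with C8-N6 at 1.86 Å (bond order 0.70). At 76% of that stretch the path is not yet at its end: the energy there lies 20.3 kcal/mol above the minimum at the product end of the path. The step carries a 21.6 kcal/mol reaction energy in electronic energy between the minima at the two ends of the path at B3LYP-D3(BJ)/def2-SVP in the gas phase.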